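`C=[CH:5][C@H:8](O)[C:1](=C)[NH:7]N`

Four atoms carry the whole event at the saddle point: C1, N7, C5 and C8 close there into a ring of four reacting atoms. What does each of them hold at the start? In the reactant `C=[CH:5][C@H:8](O)[C:1](=C)[NH:7]N`, C8 bears the hydroxyl group and is bonded both to the vinyl carbon C5 and to C1. C1 in turn carries a terminal methylene group and the hydrazine nitrogen N7. The whole step is `C=[CH:5][C@H:8](O)[C:1](=C)[NH:7]N>>C=[C:1]=[CH:8]O.C=[CH:5][NH:7]N`.

Which bonds have to change? N7-C5 forms, so the hydrazine unit passes to the vinyl group. C8-C5 breaks and N7-C1 breaks. C8-C1 rises to a double bond. One fragment is then the hydroxy allene `C=C=CO`, the other the vinyl hydrazine `C=CNN`.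

The saddle point and the minima on both sides of it were optimised at B3LYP-D3(BJ)/def2-SVP in the gas phase; the two remaining levels are single points on those geometries. A sceptic then has to ask several things. How high is the barrier of such a four-atom exchange? By how much does that number depend on the level that is named beside it? Before any energy can be read, its convention must be fixed: what follows is electronic energy at B3LYP-D3(BJ)/def2-SVP in the gas phase wherever nothing else is named, with each barrier counted from the minimum at the reactant end of the path.

What does a change of level do to the barrier? As the calculation has it, going from B3LYP-D3(BJ)/def2-SVP to M06-2X/def2-TZVP//B3LYP-D3(BJ)/def2-SVP, in electronic energy in the gas phase, raises the barrier, counted from the minimum at the reactant end of the path, by 3.1 kcal/mol. For the third level the same question applies, and here going from B3LYP-D3(BJ)/def2-SVP to ωB97M-V/def2-TZVP//B3LYP-D3(BJ)/def2-SVP, in electronic energy in the gas phase, raises the barrier, counted from the minimum at the reactant end of the path, by 4.0 kcal/mol.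

Now the barriers themselves, in the same order of levels. At the geometry's own level the calculation finds a barrier in electronic energy above the minimum at the reactant end of the path at B3LYP-D3(BJ)/def2-SVP in the gas phase that comes to 80.6 kcal/mol. The next single point yields a barrier in electronic energy above the minimum at the reactant end of the path at M06-2X/def2-TZVP//B3LYP-D3(BJ)/def2-SVP in the gas phase that comes to 83.8 kcal/mol. The remaining single point comes out as a barrier in electronic energy above the minimum at the reactant end of the path at ωB97M-V/def2-TZVP//B3LYP-D3(BJ)/def2-SVP in the gas phase that comes to 84.7 kcal/mol.

What separates the two ends of the path? Computed for the geometry's own level is a 27.7 kcal/mol reaction energy in electronic energy between the minima at the two ends of the path at B3LYP-D3(BJ)/def2-SVP in the gas phase. On the same structures the second level has a 28.4 kcal/mol reaction energy in electronic energy between the minima at the two ends of the path at M06-2X/def2-TZVP//B3LYP-D3(BJ)/def2-SVP in the gas phase. The third level brings a 29.5 kcal/mol reaction energy in electronic energy between the minima at the two ends of the path at ωB97M-V/def2-TZVP//B3LYP-D3(BJ)/def2-SVP in the gas phase.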